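In `C[C:8]#[N+:5][S-:9].C[C:6](C)=[CH:7]C1CC1>>C[C:8]1=[N:5][S:9][C@@H:7](C2CC2)[C:6]1(C)C` the bonds that have to be made are C8-C6 and S9-C7. Nothing breaks outright: C8-N5 drops to a double bond and C6-C7 drops to a single bond.

What does each partner bring? One partner, `C[C:8]#[N+:5][S-:9]`, offers a chain of three reacting atoms. C8 carries a methyl group and is triply bonded to N5, N5 bears the formal positive charge, and S9, at the end of the chain, bears the formal negative charge.

And the other partner? `C[C:6](C)=[CH:7]C1CC1` offers one carbon-carbon double bond, between C6 and C7. C6 carries two methyl groups, and C7 carries one hydrogen and a cyclopropyl group, a ring of three carbons.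

Which end joins which? The labels settle the pairing. C8 joins C6, the carbon with the two methyl groups, and S9 joins C7, the carbon with the cyclopropyl group. N5 stays between C8 and S9 and takes no new partner.

What structure comes out? The product `C[C:8]1=[N:5][S:9][C@@H:7](C2CC2)[C:6]1(C)C` has a five-membered ring made of C8, N5, S9, C7 and C6. The ring's one double bond lies between C8 and N5, and neither N5 nor S9 bears a formal charge. C6 is now a quaternary carbon, bonded to C8, C7 and its two methyl groups. C7 is a stereocentre as drawn, bonded to S9, C6, its hydrogen and the cyclopropyl group, whose three-membered ring stays intact.

How high is the barrier to this ring closure?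

Energies are electronic, at B3LYP-D3(BJ)/def2-SVP; the barrier is counted from the complex of the two partners; each number in a solvent rests on single points at the gas-phase geometries and is set against the gas phase; 0.5 kcal/mol or less counts as about the same. For this step the calculation finds a barrier of 17.6 kcal/mol in the gas phase. For acetonitrile, the conductor-like model raises the barrier by 1.7 kcal/mol; SMD raises it by 2.1 kcal/mol. For toluene, the conductor-like model raises the barrier by 0.8 kcal/mol; SMD raises it by 1.4 kcal/mol. Of the two solvents in the conductor-like model, acetonitrile gives the higher barrier, by 0.9 kcal/mol.

Charges are IAO charges. The labelled atoms are, as drawn, C8, N5 and S9 of the chain and C6 and C7 of the double bond; at them C8-C6 and S9-C7 form, C8-N5 drops to a double bond and C6-C7 drops to a single bond. Signs aside, the labelled atoms bear about as much charge at the transition state as at the reactant end of the path. Of every 100 steps computed alike whose labelled atoms bear about as much charge, signs aside, at the transition state, acetonitrile in the conductor-like model lowers the barrier in 47, leaves it about the same in 35 and raises it in 18: this step is one of the 18 with the higher barrier; in SMD acetonitrile raises this step's barrier.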